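Which bonds have to be made and broken between the labelled atoms of `Fc1ccc([C:4]#[N+:5][O-:3])cc1.FC(F)(F)[C:2]#[CH:7]>>Fc1ccc(-[c:4]2[n:5][o:3][c:2](C(F)(F)F)[cH:7]2)cc1`?

The step drawn here, read from left to right, is a 1,3-dipolar cycloaddition of a nitrile oxide to an alkyne.

Two bonds form, C4-C7 and O3-C2. Every atom of both molecules reappears in the product, and none of the drawn bonds breaks.

What are the two molecules? The first carries the chain C4, N5, O3: C4 is triple-bonded to N5, N5 bears a formal positive charge, and O3, single-bonded to N5, bears a formal negative charge. C4 is attached to a benzene ring with a fluorine atom in the para position. The second molecule is an alkyne of three carbons: C7 carries a hydrogen, C2 carries the trifluoromethyl group, and C7-C2 is the triple bond.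

Which atom meets which? C4, the carbon bearing the fluorophenyl group, bonds to C7, the alkyne carbon with the hydrogen. O3 bonds to C2, the alkyne carbon with the trifluoromethyl group.

What ring comes out? The product is an isoxazole, a five-membered ring running O3, N5, C4, C7, C2 and back to O3, and it carries no formal charges. C4-N5 and C7-C2, each drawn triple in the reactants, are ring bonds there.

The geometries are those optimised in the gas phase, and a solvent model enters by single-point energies on them; a barrier is counted from the separated molecules; the barriers told here are electronic energies, all at B3LYP-D3(BJ)/def2-SVP. For this step the calculation gives a barrier of 9.0 kcal/mol in the gas phase and of 9.4 kcal/mol in a conductor-like polarizable continuum model of toluene; that makes a shift of +0.4 kcal/mol. Among the steps counted for the class, 285 in all, the shifts centre on a median of +1.1 kcal/mol, with eight of ten inside +0.6 kcal/mol to +1.6 kcal/mol; this step is one of the counted; it lies below that span. Where a further step of this class comes in, add 1.1 kcal/mol to its barrier in the gas phase to estimate the one in the conductor-like model of toluene, in most cases within 0.5 kcal/mol, the span's greatest distance from the median; what the margin covers is the shift's spread among the counted steps, not a model's error. Carried out on this step, the rule gives 9.0 kcal/mol plus 1.1 kcal/mol, that is 10.1 kcal/mol; the barrier computed in the conductor-like model of toluene is 9.4 kcal/mol, a distance of 0.7 kcal/mol, outside the margin; had nothing been added, only 0.4 kcal/mol would lie between the two: this step is served better without the rule.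

How often such an estimate holds was counted on some computed cases of the class; for further cases it may hold less often.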